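Which bonds between the labelled atoms have to be made and broken in `COC(OC)[C:8]#[N+:3][S-:9].C[C:1]#[C:2]C=O>>COC(OC)[c:8]1[n:3][s:9][c:2](C=O)[c:1]1C`, and what sits at each reacting atom? As drawn, from left to right, this step is a 1,3-dipolar cycloaddition of a nitrile sulfide to an alkyne.

Two bonds have to be made, C8-C1 and S9-C2, and no bond is broken outright. C8-N3 is a triple bond on the left and a double bond in the ring on the right. C1-C2 is likewise a triple bond on the left and a double bond on the right. The left side holds two molecules. The nitrile sulfide is a chain of three reacting atoms, C8, N3 and S9, with a formal positive charge on N3 and a formal negative charge on S9. Its C8 carries a dimethoxymethyl group, a carbon with one hydrogen and two methoxy groups. The alkyne has a methyl group on C1, the carbon that bonds to C8, and an aldehyde group on C2, the carbon that bonds to S9. The right side is one molecule, an isothiazole: a five-membered ring in which nitrogen and sulfur are neighbours, with no formal charges. Each of its three ring carbons carries a substituent, and none bears a hydrogen.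

Reaction energies are differences between the separate, relaxed molecules of the two sides; the comparison is of electronic energies in the gas phase; the geometries come from B3LYP-D3(BJ)/def2-SVP and stay the same at both levels. From B3LYP/def2-SVP to B3LYP-D3(BJ)/def2-SVP this step's reaction energy goes from -77.0 kcal/mol to -86.2 kcal/mol: a shift of -9.2 kcal/mol. Over 396 counted steps of this class, the same change of level shifts the reaction energy by -8.8 kcal/mol in the median, by -10.6 kcal/mol to -7.0 kcal/mol in eight of ten; among those counted, this step lies inside that span. With a further step of this class in hand, take 8.8 kcal/mol off the value at B3LYP/def2-SVP, and the result estimates that step's reaction energy at B3LYP-D3(BJ)/def2-SVP, with a margin of 1.8 kcal/mol (how far that span reaches from its median); what the margin covers is the shift's spread among the counted steps, not the error of either level. Worked on this step, -77.0 kcal/mol less 8.8 kcal/mol makes -85.8 kcal/mol; the value computed at B3LYP-D3(BJ)/def2-SVP is -86.2 kcal/mol, 0.4 kcal/mol away, inside the margin.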